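`CC[C:4]#[N+:3][N-:8]C.c1ccc([N:6]=[C:1]=[S:7])cc1`

We have two bonds to make, C4-S7 and N8-C1, and the drawing breaks none outright. Let us write the whole step on the board: `CC[C:4]#[N+:3][N-:8]C.c1ccc([N:6]=[C:1]=[S:7])cc1>>CC[c:4]1[n:3][n:8](C)/[c:1](=[N:6]\c2ccccc2)[s:7]1`. The step drawn here, read from left to right, is a 1,3-dipolar cycloaddition of a nitrile imine to an isothiocyanate.

Take the left side atom by atom. In `CC[C:4]#[N+:3][N-:8]C` the ethyl group stands on C4, C4 is joined to N3 by a triple bond, and N3 is joined to N8, which carries the methyl group. N3 bears the formal positive charge and N8 the formal negative charge. In `c1ccc([N:6]=[C:1]=[S:7])cc1` the central atom is C1, with S7 on one side and N6 on the other, and N6 carries the phenyl ring. C4 and N8 are the outer atoms of the three-atom chain, and C1 and S7 are neighbours in the other molecule.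

Now the right side, `CC[c:4]1[n:3][n:8](C)/[c:1](=[N:6]\c2ccccc2)[s:7]1`. It holds a five-membered ring. Reading around that ring, we meet C4, N3, N8, C1 and S7. N6 stands outside the ring, doubly bonded to C1. S7-C1 drops to a single bond, and C4-N3, drawn triple on the left, now stands in the ring as a double bond. The ethyl group is still on C4, the methyl group is still on N8, and the phenyl ring is still on N6.

We now want heights and distances along the path, and two conventions go on the board. Unless something else is named, an energy here is an electronic energy at B3LYP-D3(BJ)/def2-SVP in the gas phase and a barrier is counted from the complex of the two partners. Alongside that, by bond order is meant the Wiberg bond order in the IAO basis, by charge the IAO charge.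

How high is the climb? The calculation gives a barrier of 11.4 kcal/mol in electronic energy above the complex of the two partners at B3LYP-D3(BJ)/def2-SVP in the gas phase. Beside it stands a barrier of 12.2 kcal/mol in electronic energy above the complex of the two partners at ωB97M-V/def2-TZVP//B3LYP-D3(BJ)/def2-SVP in the gas phase.

Where does the transition state lie on the way from one side to the other? The transition state comes at 32% of the stretch of the path in which the bonds change. And how far have the bond changes come there? Judged by how far the bond changes have come at the transition state, 23% on average (under 40% early, over 60% late), the transition state is early; the per cent of the stretch says where it lies on the way, which is another measure. The path runs in one stage.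

Let us keep our eyes on the pair C4 and S7 and on the pair N8 and C1. At 52% of the stretch of the path in which the bonds change, the electronic energy at B3LYP-D3(BJ)/def2-SVP in the gas phase is 6.5 kcal/mol above the complex of the two partners, with C4-S7 at 2.37 Å (bond order 0.50), N8-C1 at 1.96 Å (0.53). Then we read C4-S7 and N8-C1 again. At 96% of that stretch the energy is -37.6 kcal/mol, with C4-S7 at 1.91 Å (bond order 0.99), N8-C1 at 1.43 Å (1.08).

From the point at 96% of that stretch the energy has 9.4 kcal/mol yet to fall to the minimum at the product end of the path. Here we read a reaction energy that comes to -47.0 kcal/mol in electronic energy between the minima at the two ends of the path at B3LYP-D3(BJ)/def2-SVP in the gas phase.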